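When I get a drawing like this, I look at what hangs on each reacting atom. The reaction as drawn is `COC(=O)C[N+:5](=[CH2:3])[O-:4].O=[N+]([O-])[CH:1]=[CH2:8]>>COC(=O)C[N:5]1[CH2:3][C@@H:1]([N+](=O)[O-])[CH2:8][O:4]1`. The nitrone is `COC(=O)C[N+:5](=[CH2:3])[O-:4]`. Its carbon C3 carries only hydrogens besides its double bond to N5. N5 has a formal positive charge and O4, bonded to it, a formal negative one. N5 also holds the side chain, a methylene group that leads to the ester group, so the ester group sits next door to the reacting atoms and not on them. The alkene is `O=[N+]([O-])[CH:1]=[CH2:8]`. Its two carbons are unlike: C1 bears the nitro group, and C8 is a bare methylene end.

The step drawn here, read from left to right, is a 1,3-dipolar cycloaddition of a nitrone to an alkene. C3-C1 forms between a methylene end and the carbon with the nitro group, and O4-C8 forms between the oxygen and the other methylene end. C3-N5 drops to a single bond, and C1-C8 drops to a single bond. The product is `COC(=O)C[N:5]1[CH2:3][C@@H:1]([N+](=O)[O-])[CH2:8][O:4]1`. It has a five-membered ring of N5, C3, C1, C8 and O4, with the nitro group on C1 and the ester side chain on N5. The path followed here runs through the endo transition state, with the nitro group as the reference group.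

Here the level is B3LYP-D3(BJ)/def2-SVP in the gas phase, energies are told in electronic energy and a barrier is measured from the complex of the two partners, save where something else is named. To follow the new bonds, by bond order is meant the Wiberg bond order in the IAO basis. Take the pair C3 and C1 and the pair O4 and C8, and see where they stand. At 24% of the stretch of the path in which the bonds change, the electronic energy at B3LYP-D3(BJ)/def2-SVP in the gas phase is 4.3 kcal/mol above the complex of the two partners, with C3-C1 at 2.54 Å (bond order 0.13), O4-C8 at 2.15 Å (0.24).

Where does the transition state lie? The transition state lies at 47% of the stretch of the path in which the bonds change. How much of their change in bond order have the two forming bonds made at that point? The two forming bonds have made 37% of their change in bond order at the transition state, on average: by that measure (under 40% early, over 60% late) it is early; where it lies on the way, in per cent of the stretch, is another measure. How high is that pass? The calculation gives a barrier of 7.3 kcal/mol above the complex of the two partners, in electronic energy at B3LYP-D3(BJ)/def2-SVP in the gas phase. Beside it stands a barrier of 9.4 kcal/mol above the complex of the two partners, in electronic energy at ωB97M-V/def2-TZVP//B3LYP-D3(BJ)/def2-SVP in the gas phase.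

Then look again at C3-C1 and O4-C8. At 76% of the stretch of the path in which the bonds change, the electronic energy at B3LYP-D3(BJ)/def2-SVP in the gas phase is 3.2 kcal/mol below the complex of the two partners, with C3-C1 at 1.94 Å (bond order 0.68), O4-C8 at 1.65 Å (0.79). At 76% of that stretch the path is not yet at its end: the energy there lies 21.7 kcal/mol above the minimum at the product end of the path. For the whole step, the calculation gives a -24.9 kcal/mol reaction energy between the minima at the two ends of the path, in electronic energy at B3LYP-D3(BJ)/def2-SVP in the gas phase.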